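`C[C:7](O)=[O:6].N[CH:1]=O`

Two small carbonyl compounds meet here, acetic acid and formamide. In acetic acid the carbonyl carbon C7 carries a methyl group and a hydroxyl group beside its double bond to O6; in formamide the carbonyl carbon C1 carries an amino group and the hydrogen H1 beside its double bond to an unlabelled oxygen. Drawn with labels, the step is `C[C:7](O)=[O:6].N[CH:1]=O>>C[C:7](O)([OH:6])[C:1](N)=O`. The steps of one class all share one pattern of changing bonds between the same elements; in this step a carbon-carbon bond forms, a hydrogen-oxygen bond forms, a carbon-hydrogen bond breaks and a carbon-oxygen double bond becomes a single bond; the members are steps that start from two molecules, taken from a public data set and computed anew. For the class it counts which bonds change and which of them share an atom, nothing else in the molecules; no member has more than 10 non-hydrogen atoms.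

Each molecule brings two atoms to the reacting set: C7 and O6 from acetic acid, C1 and H1 from formamide. The two carbonyl carbons become joined: C7-C1 forms. H1 is the one hydrogen among the reacting atoms, and it starts on the formamide carbon: C1-H1 breaks. Its new partner is the acid's carbonyl oxygen: O6-H1 forms. C7-O6 drops to a single bond. At the saddle point C1, H1, O6 and C7 make up a ring of four atoms. The product is one molecule with seven non-hydrogen atoms. In it C7 bears four single bonds, to the methyl group, to two hydroxyl groups and to C1, and C1 bears C7 where H1 stood, which makes it the carbon of a primary amide.

Both barriers count from the separated molecules, at B3LYP-D3(BJ)/def2-SVP in the gas phase, with geometries and harmonic frequencies of that level; in this class two molecules meet at the saddle point. No vibration is ever at rest; what all of them keep at absolute zero is the zero-point energy, and its change enters the barrier. The electronic barrier of this step, 70.3 kcal/mol, becomes 69.3 kcal/mol with zero-point energy: the correction amounts to -1.0 kcal/mol. Over 86 counted steps of the class: a median correction of -2.0 kcal/mol, -2.9 kcal/mol to -1.0 kcal/mol for four in five; this step's correction lies at the upper end of that range. The rule to carry over: electronic barrier less 2.0 kcal/mol gives the barrier with zero-point energy, within 1.0 kcal/mol for at least four in five counted steps. On this step the rule predicts 68.3 kcal/mol, the calculation finds 69.3 kcal/mol, 1.0 kcal/mol away, inside the margin.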